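One reactant, `N#C[C@H]1CCN1`, a four-membered ring of three carbons and one nitrogen with a cyano group on the carbon next to nitrogen, is the common origin of three rival channels. They share no changing bond.

In channel 3, written `N#C[C@H:9]1C[CH2:3][NH:12]1>>[H][H].[N-]=C=[C:9]1C[CH+:3][NH:12]1`, the ring gives up two hydrogen atoms. C3-H3 breaks at the methylene carbon bonded to N12, C9-H9 breaks at the carbon that bears the cyano group, and H9-H3 forms. The product side holds dihydrogen beside `[N-]=C=[C:9]1C[CH+:3][NH:12]1`, drawn with a positive formal charge on C3 and a negative one on the terminal nitrogen.

In channel 2, written `N#C[C@@H]1[NH:12]C[CH2:7]1>>N#C[C@@H]1[NH2+:12]C[CH-:7]1`, one hydrogen changes its place within the ring. C7-H7 breaks and N12-H7 forms. The product `N#C[C@H]1[CH-:7]C[NH2+:12]1` is drawn with a negative formal charge on C7 and a positive one on N12.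

In channel 1, written `C1C[C@H:9]([C:5]#[N:6])N1>>C1C[C@H:9]([N+:6]#[C-:5])N1`, the ring keeps all its atoms and hydrogens, and the cyano group is turned round. C5-C9 breaks and N6-C9 forms, which gives the isocyanide `[C-]#[N+][C@H]1CCN1`.

Three questions are open. How far has each changing bond come at its saddle point? How evenly do the bonds of one channel share the change? How high is each barrier?

A word on the measure is needed for the bonds: by bond order is meant the Wiberg bond order in the IAO basis, at B3LYP-D3(BJ)/def2-SVP on the data set's geometries.

For channel 3 the analysis finds that H9-H3 has made 62% of its change in bond order at the transition state of channel 3. For the two carbon-hydrogen bonds, C3-H3 has made 69% of its change in bond order, and C9-H9 has made 68% of its change in bond order. Of these two it can be said that at the transition state of channel 3, C3-H3 and C9-H9 are about equally far along. Over all three bonds, on average the three forming and breaking bonds stand at 66% of their change in bond order at the transition state of channel 3, and the transition state of channel 3 is late.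

Channel 2 has only two bonds to follow. There, N12-H7 has made 62% of its change in bond order at the transition state of channel 2, and C7-H7 has made 67% of its change in bond order. As a summary of both, on average the two forming and breaking bonds stand at 65% of their change in bond order, and the transition state of channel 2 is late.

Channel 1 shows another distribution. In the bond orders, N6-C9 has made 10% of its change in bond order at the transition state of channel 1, whereas C5-C9 has made 81% of its change in bond order. The comparison is explicit: at the transition state of channel 1, N6-C9 is less advanced than C5-C9. For the pair, on average the two forming and breaking bonds stand at 46% of their change in bond order at the transition state of channel 1, and the transition state of channel 1 is central.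

How evenly the bonds share the change can be put in one number for each channel, here in rising order of the synchronicity at the transition state: channel 1, 0.23; channel 2, 0.96, and channel 3, 0.97, about the same.

The energies come next, and their convention is stated once: energies are given in electronic energy at ωB97X-D3/def2-TZVP in the gas phase, unless something else is named, and a barrier is counted from the reactant as the data set optimised it. The energies at ωB97X-D3/def2-TZVP are those of the data set of Grambow, Pattanaik and Green; the set checked for each saddle point that the motion of the imaginary mode fits the bonds that change and reports no path followed down from any of them; bond orders, charges and any energy named at B3LYP-D3(BJ)/def2-SVP are ours, on the data set's geometries.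

How do the product sides stand? The three values are, in rising order of the reaction energy in electronic energy at ωB97X-D3/def2-TZVP in the gas phase (between the two sides as the data set optimised them): channel 1, 17.6 kcal/mol; channel 3, 66.5 kcal/mol; channel 2, 70.3 kcal/mol.

The barriers of the three channels are, in rising order of the barrier in electronic energy at ωB97X-D3/def2-TZVP in the gas phase (above the reactant as the data set optimised it): channel 1, 52.0 kcal/mol; channel 3, 79.8 kcal/mol; channel 2, 81.6 kcal/mol. On the verdict, channel 1 has the smallest barrier of the channels told here. Two gaps describe the fork. For the hydrogen shift, the barrier in electronic energy at ωB97X-D3/def2-TZVP in the gas phase (above the reactant as the data set optimised it) of channel 2 lies 29.6 kcal/mol above that of channel 1. For the loss of dihydrogen, the barrier in electronic energy at ωB97X-D3/def2-TZVP in the gas phase (above the reactant as the data set optimised it) of channel 3 lies 27.8 kcal/mol above that of channel 1.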